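On seeing `O=[C:2]1[CH2:3][C@H:7](c2ccco2)[CH2:1]1`, the forecaster thought of a four-membered ring ketone that would come apart across two opposite bonds. The drawn structures fix the bookkeeping. C3-C7 breaks and C1-C2 breaks. The carbonyl carbon C2 and the methylene carbon C3 leave as `C=C=O`, and C7 and C1 leave as `[CH2:1]=[CH:7]c1ccco1`. C7 bears the furyl group; C1 is an unsubstituted methylene carbon.

The forecaster reasoned that the two cleavages would run unevenly. It reasoned that the ketene fragment could tolerate a bent, twisted departure and that the alkene fragment could not. The furyl group was expected to decide which bond gives way more readily. The forecaster argued that cleavage at C7 would place odd-electron or positive character where the furyl ring could spread it out. C3-C7 should therefore be the long one at the saddle point. C1-C2 was expected to stay the shorter of the two, having stretched only moderately. The forecaster judged that the products would lie above the ring ketone in energy, since two sigma bonds would be given up for pi bonds. From this the forecaster inferred that the saddle point would come late on the path. The furyl group was expected to ease the climb somewhat, yet the forecaster thought that the demand for energy would remain great.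

The geometry comes next. In the ring ketone the optimised structure has a C3-C7 distance of 1.57 Å at the reactant end of the path and a C1-C2 distance of 1.53 Å. The bond at the furyl-bearing carbon is then followed to the saddle point, where the calculation finds a C3-C7 distance of 2.96 Å at the transition state. The forecast of 2.45 Å for C3-C7 is 0.51 Å shorter than the calculated value. The bond at the carbonyl carbon shows a C1-C2 distance of 1.80 Å. For this length, the forecast of 2.05 Å for C1-C2 is 0.25 Å longer than the calculated value. The saddle point has a single imaginary frequency of 335i cm-1, and in that motion C1-C2 makes up 98% of the stretching of the two breaking bonds in the imaginary mode.

How far has each bond come? A convention is needed here: by bond order is meant the Wiberg bond order in the IAO basis, by charge the IAO charge, at B3LYP-D3(BJ)/def2-SVP. On that scale C3-C7 has covered 88% of the way to its product bond order at the transition state, whereas C1-C2 has covered 41% of the way to its product bond order. The two bonds that stay in the fragments carry a bond order of 1.54 for C3-C2 and a bond order of 1.31 for C7-C1. As an overall figure, the two breaking bonds have made 64% of their change in bond order on average. On the place of the saddle point along the path, the blind forecast that the transition state would be late holds: the transition state is late.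

What remains is the height of the climb. For the energies, the level is ωB97X-D/def2-TZVP//B3LYP-D3(BJ)/def2-SVP in the gas phase and the energies are given in electronic energy, unless something else is named; a barrier is counted from the reactant at its lowest located minimum. Between the two sides the calculation gives a reaction energy in electronic energy between the separate, relaxed molecules of the two sides at ωB97X-D/def2-TZVP//B3LYP-D3(BJ)/def2-SVP in the gas phase that comes to 24.4 kcal/mol. The ring opening has a barrier in electronic energy above the reactant at its lowest located minimum at ωB97X-D/def2-TZVP//B3LYP-D3(BJ)/def2-SVP in the gas phase that comes to 45.6 kcal/mol. Against this value, the blind forecast of 48.0 kcal/mol for the barrier in electronic energy above the reactant at its lowest located minimum at ωB97X-D/def2-TZVP//B3LYP-D3(BJ)/def2-SVP in the gas phase lies 2.4 kcal/mol over the calculated value.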